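Let us begin with the bonds that have to be made and broken, label by label, in this reaction: `CC(=O)Oc1ccc([C:7]#[N+:3][S-:2])cc1.Cl[C:4]#[CH:8]>>CC(=O)Oc1ccc(-[c:7]2[n:3][s:2][cH:8][c:4]2Cl)cc1`. What has to be made? Two new bonds: C7-C4 forms between two carbons, and S2-C8 forms between sulfur and carbon. What has to be broken? Nothing outright, as every labelled atom keeps the neighbours it had. C7-N3 is drawn as a triple bond on the left and as a ring bond on the right, and the same goes for C4-C8. As drawn, from left to right, this step is a 1,3-dipolar cycloaddition of a nitrile sulfide to an alkyne.

Now take the partners one at a time. What is the left-hand molecule? The nitrile sulfide `CC(=O)Oc1ccc([C:7]#[N+:3][S-:2])cc1` has a chain of three reacting atoms, C7, N3 and S2, drawn with a triple bond from C7 to N3 and a single bond from N3 to S2. As drawn, N3 carries the positive formal charge and S2 the negative one. What sits on C7? A benzene ring, and at the ring position opposite that attachment stands an acetoxy group. S2 is the end of the chain and bears nothing beyond N3.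

The other partner is the alkyne `[CH:8]#[C:4]Cl`, with just two carbons. Chlorine sits on C4, and one hydrogen sits on C8. You can see that the two ends of this triple bond differ, which raises a question: which end goes where? Read it off the labels. C4, the carbon with the chlorine, joins C7, the carbon with the benzene ring. C8, the carbon with the hydrogen, joins S2.

What comes out? The product is `CC(=O)Oc1ccc(-[c:7]2[n:3][s:2][cH:8][c:4]2Cl)cc1`, and it holds a five-membered ring. Walk round that ring and you meet C7, N3, S2, C8 and C4. The benzene ring stays on C7, the chlorine stays on C4, and the hydrogen stays on C8. The chlorine and the benzene ring now stand on neighbouring ring carbons, while the hydrogen stands on the carbon next to sulfur. The acetoxy group is carried through unchanged.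

How far along its path, then, does the saddle point of this step lie?

Energies are electronic, at B3LYP-D3(BJ)/def2-SVP in the gas phase, counted from the complex of the two partners; how far a bond has come means the share made of its change in Wiberg bond order between the path's two ends. The step has a barrier of 15.5 kcal/mol and a reaction energy of -76.5 kcal/mol. At the saddle point C7-C4 measures 2.38 Å (bond order 0.21) and S2-C8 measures 2.66 Å (bond order 0.25). At the saddle point the two forming bonds have come 19% of their way on the mean; its class, 205 steps computed alike, has a median of 18%, with eight of ten from 16% to 20%: this step lies at the upper edge of that span, within a point of its end. Cut in two at their median reaction energy, -75.4 kcal/mol, these steps part so: the more downhill half has its saddle points at a median of 17%, the other half at 19%: in this class the bonds have come less far at the saddle points of the more downhill steps; this step is of the more downhill half. Three classes, computed alike and ordered by their median reaction energies, each with that median and, behind it, the median of how far the bonds have come at its saddle points: this step's own class, 205 steps: -75.4 kcal/mol, 18%; 299 steps of the kind a 1,3-dipolar cycloaddition of a sulfine (a thiocarbonyl oxide) to an alkene: -30.6 kcal/mol, 37%; 32 steps of the kind a [2+2] cycloreversion of a cyclobutanone to a ketene and an alkene: +22.7 kcal/mol, 52%. On a next step of this step's class allow for 2 points to either side of the class's median: eight of ten or more of its steps lie within that; less far the more downhill that next step is. This step's reaction energy is better taken from ωB97M-V/def2-TZVP, which on the same geometries gives -84.7 kcal/mol. At ωB97M-V/def2-TZVP the median reaction energy for this step's class would be about -83 kcal/mol in place of -75.4 kcal/mol. At ωB97M-V/def2-TZVP the median reaction energy for the 1,3-dipolar cycloaddition of a sulfine to an alkene would be about -27 kcal/mol in place of -30.6 kcal/mol.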